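`C/[CH:9]=[CH:6]/[CH2:2][O:7]/[CH:1]=[CH:8]/N1CCCC1`

Let us draw the ring of atoms in which everything happens: C8, C1, O7, C2, C6, C9, six atoms in all, and in the calculation this ring of six reacting atoms has a boat shape at the transition state. The reactant is `C/[CH:9]=[CH:6]/[CH2:2][O:7]/[CH:1]=[CH:8]/N1CCCC1`. Reading along the chain, C8 carries the pyrrolidine nitrogen and is drawn with a double bond to C1; C1 is bonded to O7; O7 is bonded to the methylene carbon C2; then comes C6, drawn with a double bond to C9, and C9 carries the methyl group. The two ends of the chain, C8 and C9, are unbonded in the reactant.

The product is `C[C@H:9]([CH:6]=[CH2:2])[C@@H:8](N1CCCC1)[CH:1]=[O:7]`. Comparing the two drawings, we see what has to happen. C8-C9 forms. O7-C2 breaks. C1-O7 rises to a double bond, and we get the aldehyde. C2-C6 rises to a double bond, giving the vinyl group. C8-C1 drops to a single bond, and C6-C9 drops to a single bond. C8 and C9 both become stereocentres.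

So we write our questions on the board. Do the forming bond and the breaking bond change together, or one after the other? Where on the path does the transition state lie? How high is the barrier?

Two conventions we need as we walk the path: the bond orders are of Wiberg's kind, in the IAO basis, and what follows is electronic energy at B3LYP-D3(BJ)/def2-SVP in the gas phase wherever nothing else is named, with each barrier counted from the minimum at the reactant end of the path.

Now we go along from the reactant end and watch two distances, the one across the open ends of the chain and the one between the oxygen and its methylene carbon. In the calculation, at 26% of the stretch of the path in which the bonds change the electronic energy at B3LYP-D3(BJ)/def2-SVP in the gas phase is 20.9 kcal/mol above the minimum at the reactant end of the path, with C8-C9 at 2.71 Å (bond order 0.12), O7-C2 at 1.96 Å (0.45).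

That brings us to the question of where the top is. By the computed path, the transition state comes at 34% of the stretch of the path in which the bonds change. For the height of that top, the path itself has a 21.4 kcal/mol barrier in electronic energy above the minimum at the reactant end of the path at B3LYP-D3(BJ)/def2-SVP in the gas phase. A single-point energy on the same geometries yields a 30.8 kcal/mol barrier in electronic energy above the minimum at the reactant end of the path at ωB97M-V/def2-TZVP//B3LYP-D3(BJ)/def2-SVP in the gas phase.

Beyond the top, we keep our eyes on the same two pairs of atoms and go on to the product end, where the new stereocentres at C8 and C9 are being set. There, at 97% of the stretch of the path in which the bonds change the electronic energy at B3LYP-D3(BJ)/def2-SVP in the gas phase is 4.8 kcal/mol above the minimum at the reactant end of the path, with C8-C9 at 1.68 Å (bond order 0.85), O7-C2 at 2.79 Å (0.01).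

What remains on the board is the question of sequence, and on that the calculation finds that along the path C8-C9 lags behind O7-C2.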